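Student: How far does the barrier of this carbon monoxide step differ from one level of theory to the next?

Tutor: Start with the groups on the reacting atoms, in the reaction as drawn: `[C-:5]#[O+:7].C=[CH:2]/[C:1](C)=N\N>>C=[CH:2][C:5](=[O:7])/[C:1](C)=N\N`. C1 carries a methyl group and a double bond to a nitrogen that bears a second nitrogen. C2 is its neighbour and carries a methylene end through a double bond. C5 is the carbon of carbon monoxide, triple-bonded to O7 in the reactant and double-bonded to O7 in the product. Reading across the arrow, C5-C1 forms, C5-C2 forms and C1-C2 breaks, so the carbon from carbon monoxide ends up between the two carbons that were once joined.

The saddle point of this step and the minima on both sides were optimised at B3LYP-D3(BJ)/def2-SVP, and every other level here is a single point on those geometries. At the saddle point, three of the four labelled atoms form a ring, and C5-O7 lies outside it.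

So there are three things to ask. How high is the barrier at the geometry's own level? What do the other levels give? How far does each stand from the first number?

The level is B3LYP-D3(BJ)/def2-SVP in the gas phase and the energies are given in electronic energy, unless something else is named; a barrier is counted from the separated molecules. For the geometry's own level, the calculation gives a 75.4 kcal/mol barrier in electronic energy above the separated molecules at B3LYP-D3(BJ)/def2-SVP in the gas phase. Taking the names in turn, the single points begin with a 79.1 kcal/mol barrier in electronic energy above the separated molecules at B3LYP/def2-SVP//B3LYP-D3(BJ)/def2-SVP in the gas phase. Next, the step has an 82.6 kcal/mol barrier in electronic energy above the separated molecules at M06-2X/def2-TZVP//B3LYP-D3(BJ)/def2-SVP in the gas phase. The remaining single point gives an 83.7 kcal/mol barrier in electronic energy above the separated molecules at ωB97M-V/def2-TZVP//B3LYP-D3(BJ)/def2-SVP in the gas phase.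

Now for the differences, in the same order. What does the dispersion term do in this step? At B3LYP-D3(BJ)/def2-SVP, in electronic energy, the D3(BJ) dispersion term lowers the barrier, counted from the separated molecules, by 3.7 kcal/mol. And the next level? Set against B3LYP-D3(BJ)/def2-SVP, M06-2X/def2-TZVP//B3LYP-D3(BJ)/def2-SVP raises the barrier, counted from the separated molecules, by 7.2 kcal/mol, both in electronic energy in the gas phase. And the remaining one? Set against B3LYP-D3(BJ)/def2-SVP, ωB97M-V/def2-TZVP//B3LYP-D3(BJ)/def2-SVP raises the barrier, counted from the separated molecules, by 8.3 kcal/mol, both in electronic energy in the gas phase.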